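The ketene `C[C:7](=[C:2]=O)C(C)C` carries a methyl group and an isopropyl group on C7. Its central carbon C2 stands between C7 and the ketene oxygen. The aldehyde `[O:9]=[CH:5]C1CC1` carries a cyclopropyl group and a hydrogen on its carbonyl carbon C5, and O9 is the carbonyl oxygen. The whole step is `CC(C)[C:7](C)=[C:2]=O.C1CC1[CH:5]=[O:9]>>CC(C)[C@@:7]1(C)[C:2](=O)[O:9][C@@H:5]1C1CC1`.

What has to change in the bonds? C7-C5 forms and C2-O9 forms. C7-C2 drops to a single bond, and C5-O9 drops to a single bond. The product `CC(C)[C@@]1(C)C(=O)O[C@@H]1C1CC1` holds a four-membered ring with one oxygen in it. One ring carbon keeps the methyl and isopropyl groups, and the ring carbon next to it keeps the cyclopropyl group and the hydrogen.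

Where do the structures of this step come from? The saddle point and the minima on both sides were optimised at B3LYP-D3(BJ)/def2-SVP. Every other level in this text is a single point on those geometries. That leaves open questions. How high is the barrier at the level of the optimisation? What does each of the other levels give for the same saddle point? And how far does each of them lie from the first number?

The level is B3LYP-D3(BJ)/def2-SVP in the gas phase and the energies are given in electronic energy, unless something else is named; a barrier is counted from the separated molecules. On that footing, the two molecules have to pass a 24.2 kcal/mol barrier in electronic energy above the separated molecules at B3LYP-D3(BJ)/def2-SVP in the gas phase.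

Now the single points on the same structures. The saddle point stands at a 28.9 kcal/mol barrier in electronic energy above the separated molecules at M06-2X/def2-TZVP//B3LYP-D3(BJ)/def2-SVP in the gas phase. The next single point gives a 24.0 kcal/mol barrier in electronic energy above the separated molecules at PBE0-D3(BJ)/def2-TZVP//B3LYP-D3(BJ)/def2-SVP in the gas phase. The remaining one gives a 27.8 kcal/mol barrier in electronic energy above the separated molecules at ωB97M-V/def2-TZVP//B3LYP-D3(BJ)/def2-SVP in the gas phase.

What separates the two sides of the step, once the four-membered ring is closed? The optimisation level itself gives a reaction energy of -32.3 kcal/mol in electronic energy between the separate, relaxed molecules of the two sides at B3LYP-D3(BJ)/def2-SVP in the gas phase. The single points, in the same sequence as before, give a reaction energy of -31.4 kcal/mol in electronic energy between the separate, relaxed molecules of the two sides at M06-2X/def2-TZVP//B3LYP-D3(BJ)/def2-SVP in the gas phase. Next comes a reaction energy of -34.9 kcal/mol in electronic energy between the separate, relaxed molecules of the two sides at PBE0-D3(BJ)/def2-TZVP//B3LYP-D3(BJ)/def2-SVP in the gas phase. The series closes with a reaction energy of -33.8 kcal/mol in electronic energy between the separate, relaxed molecules of the two sides at ωB97M-V/def2-TZVP//B3LYP-D3(BJ)/def2-SVP in the gas phase.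

How large is the step from the optimisation level to each single point, for the barrier? Starting the series again, going from B3LYP-D3(BJ)/def2-SVP to M06-2X/def2-TZVP//B3LYP-D3(BJ)/def2-SVP, in electronic energy in the gas phase, raises the barrier, counted from the separated molecules, by 4.7 kcal/mol. Then, going from B3LYP-D3(BJ)/def2-SVP to PBE0-D3(BJ)/def2-TZVP//B3LYP-D3(BJ)/def2-SVP, in electronic energy in the gas phase, moves the barrier, counted from the separated molecules, by 0.2 kcal/mol, which counts as about the same. Then, for the remaining single point, going from B3LYP-D3(BJ)/def2-SVP to ωB97M-V/def2-TZVP//B3LYP-D3(BJ)/def2-SVP, in electronic energy in the gas phase, raises the barrier, counted from the separated molecules, by 3.6 kcal/mol.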